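In `O=[C:4]1[C@H:1]2[C@@H](c3ccccn3)C[C@H:6]([CH:5]=[CH:8]2)[O:9]1>>O=[C:4]=[O:9].c1ccc([C@H]2C[CH:6]=[CH:5][CH:8]=[CH:1]2)nc1`, the bonds that have to break are C1-C4 and C6-O9; C4 and O9 leave as carbon dioxide, in which O9-C4 rises to a double bond. The reactant is a lactone built on a carbocycle of six atoms that holds one carbon-carbon double bond. In it, a link of two atoms joins C1 to C6: C1 is bonded to the carbonyl carbon C4, C6 to the ring oxygen O9, and C4 and O9 are bonded to each other. Along one side of the carbocycle, C1 is bonded to C8, C8 is double-bonded to C5, and C5 is bonded to C6. Along the other side, C1 is bonded to a methine carbon that bears a pyridyl group, joined through the pyridine carbon next to nitrogen; that methine carbon is bonded to a methylene carbon, which is bonded to C6. C1 and C6 each bear one hydrogen. In the carbocycle that remains, C8-C5 drops to a single bond, and C1-C8 and C5-C6 each rise to a double bond, which makes this second product a diene. The numbers of 57 reactions of our own computing, each, as drawn, a retro-Diels-Alder loss of carbon dioxide from the bicyclic adduct of a 2-pyrone and an alkene, stand together on a card (a summary in numbers, counted over reactions of one class) of this reaction's class; they all start from the adduct of 2-pyrone, methyl 2-pyrone-3-carboxylate or methyl 2-pyrone-5-carboxylate, and a monosubstituted alkene. The setting: electronic energy, ωB97M-V/def2-TZVP//B3LYP-D3(BJ)/def2-SVP, the gas phase; a barrier is measured from the minimum at the reactant end of the path. 38.5 kcal/mol is the card's median barrier, and 35.9 kcal/mol to 39.8 kcal/mol holds eight of ten of its barriers. The card's test on itself: each member is left out in turn and given the median of the others; the mean absolute error is 1.1 kcal/mol, and 81% of the estimates lie within two kcal/mol. Made without this reaction, the estimate is 38.4 kcal/mol. Computed for this reaction itself, the barrier is 39.1 kcal/mol. This reaction's barrier falls inside the span of eight of ten of the card's barriers. The estimate came out 0.7 kcal/mol too low, a miss smaller than the card's mean error of 1.1 kcal/mol. At the saddle point, eight of ten of the card's reactions show C1-C4 at 1.79 Å to 1.84 Å; estimate 1.83 Å, calculation 1.79 Å; eight of ten of the card's reactions show C6-O9 at 2.12 Å to 2.19 Å; estimate 2.14 Å, calculation 2.20 Å.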